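The question asks what the step `Cl[C:5][CH2:7]C1CCC1>>Cl/[CH:5]=[CH:7]/C1CCC1` does to its atoms in passing from one molecule to the other, and how its reaction energy is to be estimated. A chlorine atom sits on C5, and a cyclobutyl group sits on the adjacent C7, which also carries H7. The step drawn here, read from left to right, is a 1,2-shift of hydrogen in a singlet carbene. The reactant `Cl[C:5][CH2:7]C1CCC1` is the carbene, with C5 as its carbene carbon. The product `Cl/[CH:5]=[CH:7]/C1CCC1` is an alkene with the chlorine atom on one end of its double bond and the cyclobutyl group on the other, the two drawn trans to each other. The H7-C5 bond is new on the product side, and the H7-C7 bond is gone. The single bond C7-C5 of the reactant rises to a double bond. C7 starts with two hydrogens, H7 and an unlabelled one, and ends with the unlabelled one alone; C5 starts with none and ends with the former H7. No atom on either side carries a formal charge. For both reaction energies the reactant side's energy is taken off the product side's: a difference between the reactant and the product, each at its lowest located minimum; geometries, harmonic frequencies and energies are all computed at B3LYP-D3(BJ)/def2-SVP in the gas phase; in this class one molecule becomes another; free energies are for ideal gases at 298.15 K, each species at 1 atm. For this step the calculation gives a reaction energy of -61.0 kcal/mol in electronic energy and of -59.0 kcal/mol in free energy: its correction is +2.0 kcal/mol. By itself the entropy term is +0.6 kcal/mol: no molecule is gained or lost, so little free motion is traded for vibration or back; zero-point energy and thermal enthalpy make up the other +1.4 kcal/mol of the correction. Leaving the class aside and counting all 14,077 computed steps in which one molecule becomes another, none larger than 26 non-hydrogen atoms, the middle one of the corrections is 0.0 kcal/mol; four in five stay between -1.7 kcal/mol and +2.8 kcal/mol; without a class to go by, the estimate is the electronic reaction energy itself, give or take 2.8 kcal/mol. For the 117 steps counted in this class alone the correction has a median of +1.7 kcal/mol and spans +0.3 kcal/mol to +2.8 kcal/mol in four cases of five; this step lies inside that range. The finer rule puts the reaction energy in free energy of a further step of the class at its electronic reaction energy plus 1.7 kcal/mol, margin 1.4 kcal/mol, that range's farthest reach from its median; both margins are on the correction between the two kinds of energy, neither on the level's own error. Worked on this step, the rule by the count of molecules keeps -61.0 kcal/mol; computed: -59.0 kcal/mol; 2.0 kcal/mol apart, inside the count's margin of 2.8 kcal/mol. By the class's rule the estimate is -61.0 kcal/mol plus 1.7 kcal/mol, or -59.3 kcal/mol: a gap of 0.3 kcal/mol to the computed -59.0 kcal/mol, inside that rule's margin of 1.4 kcal/mol; here the class's rule comes nearer.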